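`CC[N-:4]/[N+:5](C)=[N:2]/C.C[C:6]#[CH:9]>>CC[N:4]1[N:5](C)[N:2](C)[CH:9]=[C:6]1C`

`CC[N-:4]/[N+:5](C)=[N:2]/C.FC(F)[C:6]#[CH:9]>>CC[N:4]1[N:5](C)[N:2](C)[CH:9]=[C:6]1C(F)F`

The two reactions drawn here belong to one class: read from left to right, each is a 1,3-dipolar cycloaddition of an azimine to an alkyne.

The one change between the two drawings lies on the alkyne: C6 carries a methyl group in the methyl member and a difluoromethyl group in the difluoromethyl member. Every other atom is shared. The azimine is the same molecule in both, a chain of three nitrogens: N4 bears an ethyl group and the formal negative charge, the central N5 bears a methyl group and the formal positive charge, and N2, joined to N5 by a double bond, bears a methyl group. In the alkyne, the triple bond C9-C6 has a hydrogen on C9 and the varied group on C6. Two bonds form in each reaction, N2-C9 and N4-C6, joining the outer nitrogens of the chain to the two alkyne carbons. No bond breaks as drawn. N2-N5 drops to a single bond, and C9-C6 drops to a double bond. The varied group stands directly on C6, an atom that gains a bond. Each product is a neutral five-membered ring of N4, N5, N2, C9 and C6, with the ethyl group on N4, methyl groups on N5 and N2, and the varied group on C6.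

Both levels use one set of geometries, optimised at B3LYP-D3(BJ)/def2-SVP; the barriers are given in electronic energy, in the gas phase; both members' barriers are counted from the separated molecules; a gap is called only where it is larger than 1.0 kcal/mol. At M06-2X/def2-TZVP the calculation gives 28.3 kcal/mol for the methyl member and 14.0 kcal/mol for the difluoromethyl member, a gap of 14.3 kcal/mol with the difluoromethyl member as the lower. At ωB97M-V/def2-TZVP, the methyl member has a barrier of 28.3 kcal/mol and the difluoromethyl member one of 13.7 kcal/mol; between the two lies a gap of 14.6 kcal/mol, the difluoromethyl member being the lower. With the change of level the methyl member's barrier moves by 0.0 kcal/mol and the difluoromethyl member's by -0.3 kcal/mol; the gap between the two, counted as the difluoromethyl member's barrier less the methyl member's, changes from -14.3 kcal/mol to -14.6 kcal/mol, by 0.3 kcal/mol. Among 570 counted pairs that 377 reactions of the class form, barriers move by 1.0 kcal/mol in the median, gaps by 0.4 kcal/mol, each taken without its sign; in eight of ten pairs the gap moves by 0.8 kcal/mol at most; among the 402 pairs with a called gap at M06-2X/def2-TZVP the order is the same at ωB97M-V/def2-TZVP for 358, the other way round for none and too close to call for 44; the count takes in this pair too. With a further pair of the class in view, the gap at ωB97M-V/def2-TZVP is usually found within 0.8 kcal/mol of the gap at M06-2X/def2-TZVP; a single barrier is another matter: its median move, 1.0 kcal/mol, is at least twice the gap's, 0.4 kcal/mol; none of these numbers says how accurate either level is. For this pair the gap's move is 0.3 kcal/mol: within the 0.8 kcal/mol that covers eight cases of ten; the order of the two holds, with the difluoromethyl member the lower at M06-2X/def2-TZVP as at ωB97M-V/def2-TZVP.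

How often such an estimate holds was counted on some computed cases of the class; for further cases it may hold less often.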